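I start where the forecaster started. It could see the structures, the bonds that change, the level, the medium and what was asked. It could see no number of the calculation. I hold myself to that view for now.

I write the step down: `CC(C)c1cccc[n:2]1.C=C[CH2:9][Br:6]>>C=C[CH2:9][n+:2]1ccccc1C(C)C.[Br-:6]`.

The step drawn here, read from left to right, is a Menshutkin-type alkylation of an azine at nitrogen by an alkyl halide.

Two molecules go in, so I name them. Partner A is `CC(C)c1cccc[n:2]1`, which bears N2, and partner B is `C=C[CH2:9][Br:6]`, which bears Br6 and C9.

Now I read the drawing. Partner A has a six-membered ring. An isopropyl group stands on the ring carbon next to N2. In partner B, C9 bears Br6 and is joined to a vinyl group. N2-C9 forms and C9-Br6 breaks, in the same step. On the right the ring nitrogen carries a positive charge and bromide stands free as an anion. Two neutral molecules become two ions.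

That is all the drawing gives. Now the forecaster's reasoning, before any number.

The forecaster reasoned that the vinyl group would conjugate with both changing bonds at the transition state. It expected that to lower the barrier. The forecaster thought the surrounding medium would stabilise the ion pair as it developed. The forecaster argued that the isopropyl group would raise the nucleophilicity of N2 slightly. It also reasoned that the same group would get in the way of the incoming allyl fragment. That should force a longer forming bond and a higher barrier. The forecaster concluded that this penalty would outweigh the electronic gain.

On the lengths, the forecaster expected C9-Br6 to be clearly stretched at the transition state. It thought N2-C9 would be lengthened by the isopropyl group and by the allylic position of C9. The forecaster reasoned that bond making and bond breaking would have come about equally far, and that charge separation would be intermediate. It concluded that the transition state would be central.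

So I have a barrier, two lengths and a shape to settle. I begin with the path itself.

The path has a single stage. At its top the calculation finds a single imaginary frequency of 288i cm-1.

I take the breaking bond now. The path opens with C9-Br6 at 2.01 Å at the reactant end of the path. The optimised structure of the top has C9-Br6 at 2.58 Å at the transition state. The forecast of 2.45 Å for C9-Br6 is 0.13 Å shorter than the calculated value and counts as a hit.

Now the forming bond. The path closes with N2-C9 at 1.50 Å at the product end of the path. At the top I read N2-C9 at 2.36 Å at the transition state. The forecast of 2.15 Å for N2-C9 is 0.21 Å shorter than the calculated value.

Lengths alone leave the shape open. How far have the two bonds come? I need a measure. By bond order is meant the Wiberg bond order in the IAO basis, by charge the IAO charge, at B3LYP-D3(BJ)/ma-def2-SVP (with p functions on hydrogen). The computed structure has N2-C9 with a bond order of 0.23 at the transition state and C9-Br6 with a bond order of 0.41. N2-C9 has made 25% of its change in bond order. C9-Br6 has made 56% of its change in bond order. By this measure bond breaking has come further than bond making, not about equally far as the forecaster expected. The two forming and breaking bonds have made 41% of their change in bond order on average. The imaginary mode gets a look too. Of the stretching of the two forming and breaking bonds in the imaginary mode, N2-C9 makes up 51%. Of the stretching of the two forming and breaking bonds in the imaginary mode, C9-Br6 makes up 49%. The blind forecast that the transition state would be central holds: the transition state is central.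

Charge next. I set each atom beside itself. The nitrogen shows N2 with a charge of -0.34 e at the reactant end of the path, then N2 with a charge of -0.23 e at the transition state. The carbon shows C9 with a charge of -0.24 e at the reactant end of the path, then C9 with a charge of -0.09 e at the transition state. The bromine shows Br6 with a charge of -0.15 e at the reactant end of the path, then Br6 with a charge of -0.65 e at the transition state. Now the molecules as wholes. Partner A has given up 0.22 e of charge at the transition state. Partner B has taken up 0.22 e of charge at the transition state.

The frontier orbitals are quick to check. The gap from the HOMO of partner A to the LUMO of partner B at B3LYP-D3(BJ)/ma-def2-SVP (with p functions on hydrogen), 5.8 eV, is smaller than the gap from the HOMO of partner B to the LUMO of partner A at B3LYP-D3(BJ)/ma-def2-SVP (with p functions on hydrogen), 6.5 eV.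

Energy is what remains, and I fix the terms for it now. What follows is free energy (low modes after Grimme, 1 M) at PBE0-D3(BJ)/def2-TZVP on geometries from B3LYP-D3(BJ)/ma-def2-SVP (with p functions on hydrogen) in a conductor-like polarizable continuum model of acetonitrile wherever nothing else is named, with each barrier counted from the complex of the two partners; the geometries were optimised in that medium too.

What does it cost to bend the two partners into shape? The electronic distortion energy of partner A at B3LYP-D3(BJ)/ma-def2-SVP (with p functions on hydrogen) in a conductor-like polarizable continuum model of acetonitrile, 0.5 kcal/mol, is smaller than that of partner B, 14.8 kcal/mol. Against that stands an electronic interaction energy of -8.5 kcal/mol between the two distorted partners at the transition state at B3LYP-D3(BJ)/ma-def2-SVP (with p functions on hydrogen) in a conductor-like polarizable continuum model of acetonitrile. The 0.5 kcal/mol of electronic energy to distort partner A, the 14.8 kcal/mol of electronic energy to distort partner B and the electronic interaction energy of -8.5 kcal/mol between them add up to the barrier of 6.8 kcal/mol in electronic energy above the separated molecules at B3LYP-D3(BJ)/ma-def2-SVP (with p functions on hydrogen) in a conductor-like polarizable continuum model of acetonitrile.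

I settle the far end of the path. Its two minima are separated by a -14.4 kcal/mol reaction energy in free energy (low modes after Grimme, 1 M) between the minima at the two ends of the path at PBE0-D3(BJ)/def2-TZVP//B3LYP-D3(BJ)/ma-def2-SVP (with p functions on hydrogen) in a conductor-like polarizable continuum model of acetonitrile.

One question is left, the climb itself. It comes out as a 17.8 kcal/mol barrier in free energy (low modes after Grimme, 1 M) above the complex of the two partners at PBE0-D3(BJ)/def2-TZVP//B3LYP-D3(BJ)/ma-def2-SVP (with p functions on hydrogen) in a conductor-like polarizable continuum model of acetonitrile. The blind forecast of 22.0 kcal/mol for the barrier in free energy (low modes after Grimme, 1 M) above the complex of the two partners at PBE0-D3(BJ)/def2-TZVP//B3LYP-D3(BJ)/ma-def2-SVP (with p functions on hydrogen) in a conductor-like polarizable continuum model of acetonitrile lies 4.2 kcal/mol over the calculated value.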